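`C[C:2](O)([C:3](=O)O)[C:1](CO)=[O:9]`

The forecaster thought first of a shift of the carboxyl carbon C3 from the quaternary carbon C2 onto the oxygen O9 of the neighbouring ketone. The structures themselves are quickly set side by side. The reactant is `C[C:2](O)([C:3](=O)O)[C:1](CO)=[O:9]`, in which C2 carries a methyl group, a hydroxyl group, the carboxyl carbon C3 and the ketone carbon C1. The product is `C/[C:2](O)=[C:1](/CO)[O:9][C:3](=O)O`, a single molecule. Between the two pictures C2-C3 breaks and C3-O9 forms. As drawn, C2-C1 rises to a double bond and C1-O9 drops to a single bond. The four reacting atoms C1, C2, C3 and O9 form a ring at the transition state.

The forecaster pictured C3 as partly bonded to both C2 and O9 at the transition state. With neither acid nor base at hand, the forecaster reasoned that the shift of an acyl-type carbon would be costly. The breaking carbon-carbon single bond was thought to be strong, and the cyclic arrangement was expected to add to the cost. The forecaster judged the product to be close in energy to the reactant, perhaps slightly above it. The transition state should therefore be central, with both partial bonds expected to be stretched to a like degree. The forming bond to oxygen was expected to be somewhat the shorter of the two, since the forecaster reasoned that a carbon-oxygen bond is shorter at full length.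

Geometry comes next. For the saddle point the calculation gives 1.63 Å for C3-O9 and 2.07 Å for C2-C3 at the transition state. A word on definitions is needed for what comes next: charges are IAO charges and bond orders are Wiberg bond orders in the IAO basis, at B3LYP-D3(BJ)/def2-SVP on the data set's geometries. On these definitions the calculation gives C3-O9 with a bond order of 0.60 at the transition state and C2-C3 with a bond order of 0.35. The two bonds of the ring that change in order only appear as C2-C1 with a bond order of 1.26 and C1-O9 with a bond order of 1.31. On the share of change at each of the two: C3-O9 has made 56% of its change in bond order, and C2-C3 has made 62% of its change in bond order. As a mean, on average the two forming and breaking bonds stand at 59% of their change in bond order. The migrating carbon appears as C3 with a charge of 0.58 e, beside C2 with a charge of 0.08 e and O9 with a charge of -0.35 e.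

For the energies a convention applies: energies are given in electronic energy at B3LYP-D3/TZVP in the gas phase, unless something else is named, and a barrier is counted from the reactant as the data set optimised it on its own. Bond orders and charges are ours, at B3LYP-D3(BJ)/def2-SVP on the geometries of the RGD1 data set; the energies are that set's own, at B3LYP-D3/TZVP; the set assigned the saddle point to this reaction with a trained classifier, and it reports no path followed from it at a DFT level. For the forward step the calculation gives a 69.5 kcal/mol barrier in electronic energy at B3LYP-D3/TZVP in the gas phase (above the reactant as the data set optimised it on its own). Between the two sides it gives an 8.8 kcal/mol reaction energy in electronic energy at B3LYP-D3/TZVP in the gas phase (between the molecules of the two sides, each as the data set optimised it on its own). At this level the calculation puts the product further above the reactant than the forecaster had judged. For the back reaction it gives a 60.7 kcal/mol reverse barrier in electronic energy at B3LYP-D3/TZVP in the gas phase (above the product as the data set optimised it on its own).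

The verdicts can now be taken item by item. On the character of the saddle point: the blind forecast that the transition state would be central holds: the saddle point is central. On the breaking bond: the blind forecast of 2.05 Å for C2-C3 at the transition state came out 0.02 Å too short, which counts as a hit. On the forming bond: the forecast of 1.95 Å for C3-O9 came out 0.32 Å too long. On the height of the step: the blind forecast of 44.0 kcal/mol for the barrier in electronic energy at B3LYP-D3/TZVP in the gas phase (above the reactant as the data set optimised it on its own) came out 25.5 kcal/mol too low.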